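`[CH2:6]=[N+:5]=[N-:3].CN(C)C(=O)C[C:7]#[CH:2]>>CN(C)C(=O)C[C:7]1=[CH:2][N:3]=[N:5][CH2:6]1`

`C[CH:6]=[N+:5]=[N-:3].CN(C)C(=O)C[C:7]#[CH:2]>>CN(C)C(=O)C[C:7]1=[CH:2][N:3]=[N:5][C@H:6]1C`

Read from left to right, both reactions drawn here are of one class: each is a 1,3-dipolar cycloaddition of a diazo compound to an alkyne.

The alkyne is the same in both reactions: a terminal alkyne whose C7 carries a methylene group joined to the carbonyl carbon of a dimethylamide group, while C2 carries a hydrogen. The diazo compound has the same reacting chain in both: C6 is double-bonded to N5, N5 bears the formal positive charge, and the terminal N3 bears the formal negative charge. In the hydrogen member this compound is diazomethane, with two hydrogens on C6; in the methyl member it is diazoethane, with one hydrogen and one methyl group on C6. Two bonds form in each reaction, C6-C7 and N3-C2, and neither drawing shows a bond breaking outright. C6-N5 drops to a single bond, and C7-C2 drops from a triple to a double bond. The one group changed from the hydrogen member to the methyl member stands directly on C6, an atom that gains a new bond. Each product is a neutral five-membered ring of C6, N5, N3, C2 and C7, with a double bond between the two nitrogen atoms and another between C2 and C7; the side chain stays on C7. In the product of the methyl member, C6 is a stereocentre and is drawn as one configuration.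

The two barriers have the same kind of zero: the separated molecules; the geometries come from B3LYP-D3(BJ)/def2-SVP for both levels; no lower barrier is named where the two lie within 1.0 kcal/mol; the numbers compared are electronic energies in the gas phase.

The hydrogen member's barrier stands at 11.4 kcal/mol and the methyl member's at 8.0 kcal/mol at B3LYP-D3(BJ)/def2-SVP: the two lie 3.4 kcal/mol apart, and the methyl member has the lower barrier.

At ωB97M-V/def2-TZVP the calculation gives 15.2 kcal/mol for the hydrogen member and 12.0 kcal/mol for the methyl member: the two lie 3.2 kcal/mol apart, and the methyl member has the lower barrier.

Between B3LYP-D3(BJ)/def2-SVP and ωB97M-V/def2-TZVP the two barriers move by +3.8 kcal/mol (the hydrogen member) and +4.0 kcal/mol (the methyl member); the gap, the methyl member's barrier less the hydrogen member's, goes from -3.4 kcal/mol to -3.2 kcal/mol: a move of 0.2 kcal/mol.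

Across 407 counted pairs of 380 reactions in this class, a single barrier moves by a median of 3.6 kcal/mol, the gap of a pair by a median of 0.4 kcal/mol, signs left aside; eight of ten gaps stay within 1.1 kcal/mol; where the gap is called at B3LYP-D3(BJ)/def2-SVP, in 282 pairs, the order holds at ωB97M-V/def2-TZVP in 258, turns in 5 and is too close to call in 19; this pair is among those counted.

If a further pair of this class is in question, take the gap at B3LYP-D3(BJ)/def2-SVP as the estimate of the gap at ωB97M-V/def2-TZVP, usually to within 1.1 kcal/mol; against a gap's 0.4 kcal/mol, a barrier's own median move is 3.6 kcal/mol: twice as much or more; what is counted is what the change of level does to a pair's gap, not the error of either level.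

The gap of this pair moves by 0.2 kcal/mol, which lies within the 1.1 kcal/mol that covers eight cases of ten; the methyl member has the lower barrier at B3LYP-D3(BJ)/def2-SVP and at ωB97M-V/def2-TZVP alike: the order holds.

How often such an estimate holds was counted on some computed cases of the class; for further cases it may hold less often.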